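Start at the reactant end of the path, before any bond has started to change. The step as drawn: `F[C:1][F:3].FC(F)(F)[C:9]#[C:8]C1CCC1>>FC(F)(F)[C:9]1=[C:8](C2CCC2)[C@@:1]1(F)[F:3]`. As drawn, from left to right, this step is an addition of a singlet carbene to an alkyne (a cyclopropene forms).

Left-hand side, two molecules. One is `F[C:1][F:3]`, difluorocarbene. It has a single carbon, C1, and C1 is bonded to F3, to a second fluorine that carries no label, and to nothing else. So C1 starts with two bonds, both to fluorine, and no hydrogen.

The other molecule is `FC(F)(F)[C:9]#[C:8]C1CCC1`, an alkyne with a different group at each end. C9 and C8 are the two carbons of the triple bond. C9 bears a trifluoromethyl group, so the neighbour of C9 outside the triple bond is a carbon with three fluorines on it. C8 bears a cyclobutyl group, so the neighbour of C8 outside the triple bond is a ring carbon with one hydrogen on it. That cyclobutyl ring has four carbons and stays as drawn through the step. Neither alkyne carbon has a hydrogen of its own.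

Right-hand side, one molecule: `FC(F)(F)[C:9]1=[C:8](C2CCC2)[C@@:1]1(F)[F:3]`. Now walk through the bonds. C1-C9 forms. C1-C8 forms. Those two new bonds link the carbene carbon to each end of the alkyne, so a ring closes. That new ring has three members, all of them carbon. Nothing breaks as drawn: all the atoms of both molecules end up in the one product. C9-C8 stays in place as a bond, drawn triple on the left and double on the right, and it is the double bond of the ring.

Check the substituents on the product side. C1 now has four bonds: to F3, to the second fluorine, to C8 and to C9. So the two fluorines stay on C1, which is now a ring carbon. C9 keeps the trifluoromethyl group and C8 keeps the cyclobutyl group, each now on one carbon of the ring double bond. At B3LYP-D3(BJ)/def2-SVP in the gas phase: electronic energies, counted from the complex of the two partners; a bond's progress is the share made of its change in Wiberg bond order between the path's two ends. The step has a barrier of 5.1 kcal/mol and a reaction energy of -52.5 kcal/mol. The saddle point in numbers: C1-C9 2.04 Å (bond order 0.35) and C1-C8 2.66 Å (bond order 0.26). 30%: so far, on the mean, the two forming bonds have come at the saddle point; over 207 steps of the class, computed alike, the median is 27%, and the middle eight tenths run from 20% to 36%: this step lies inside that span. Halved at the median of their reaction energies, -55.8 kcal/mol, these steps show a median of 25% at the saddle points of the more downhill half and of 32% in the other half: in this class the bonds have come less far at the saddle points of the more downhill steps; this step is of the less downhill half. Beside two other classes computed alike, from the most downhill on, each with its median reaction energy and the median of how far the bonds have come at its saddle points: this step's class, 207 steps: -55.8 kcal/mol, 27%; a [2+2] cycloaddition of a ketene with a carbonyl compound to a beta-lactone, 379 steps: -30.4 kcal/mol, 34%; a retro-Diels-Alder loss of an alkyne from a 7-oxanorbornadiene to a furan, 224 steps: +11.2 kcal/mol, 60%. A next step of this step's class has 9 points to allow for around the class's median: eight of ten or more of its steps keep within that; less far the more downhill that next step is.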